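`C[C:8]1=[CH:4][CH2:10][S:7](=O)(=O)[CH2:1][CH:3]=[C:9]1c1cccc(F)c1>>C/[C:8]([CH:4]=[CH2:10])=[C:9](\c1cccc(F)c1)[CH:3]=[CH2:1].O=[S:7]=O`

`C[C:8]1=[CH:4][CH2:10][S:7](=O)(=O)[CH2:1][CH:3]=[C:9]1C#N>>C/[C:8]([CH:4]=[CH2:10])=[C:9](\C#N)[CH:3]=[CH2:1].O=[S:7]=O`

The pair shown is made of two reactions of a single class: from left to right as drawn, a cheletropic loss of sulfur dioxide from a 2,7-dihydrothiepine 1,1-dioxide to a hexa-1,3,5-triene whose middle double bond is cis along the chain each time.

One group separates the two starting rings: the 3-fluorophenyl member carries a 3-fluorophenyl group on C9, and the cyano member carries a cyano group on that same carbon. The left-hand side of each reaction holds one molecule, a seven-membered ring closed through a sulfur that bears two oxygens. The right-hand side holds two molecules, an open-chain triene and sulfur dioxide. S7 and its two oxygens make up the sulfur dioxide, and the six carbons C10, C4, C8, C9, C3 and C1 make up the chain of the triene, in that order.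

The changes are the same in both members. C10-S7 breaks and C1-S7 breaks, and no new link appears between atoms that were apart on the left. Along the chain, C10-C4 rises to a double bond, C8-C9 rises to a double bond, and C3-C1 rises to a double bond. C4-C8 drops to a single bond, and C9-C3 drops to a single bond.

The changed group stands on C9 on both sides, so it sits directly on a carbon whose bonds change. That carbon is not bonded to sulfur: C3 lies between C9 and C1, while C8 and C4 lie between C9 and C10. The fluorine of the 3-fluorophenyl group stands on that group's own ring, further off from all of these atoms.

Which member has the lower, that is the more negative, reaction energy is said only for differences above 1.0 kcal/mol; what is compared throughout is the electronic reaction energy in the gas phase; the four numbers rest on the structures optimised at B3LYP-D3(BJ)/def2-SVP; both reaction energies are defined alike: the difference between the separate, relaxed molecules of the two sides, with the left-hand side subtracted.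

At M06-2X/def2-TZVP, 24.0 kcal/mol is computed as the reaction energy of the 3-fluorophenyl member, 18.0 kcal/mol as that of the cyano member, so that the cyano member lies 6.0 kcal/mol lower.

The reaction energies at ωB97M-V/def2-TZVP are 24.0 kcal/mol (the 3-fluorophenyl member) and 18.4 kcal/mol (the cyano member); the cyano member's reaction energy is the lower of the two, by 5.6 kcal/mol.

The cyano member's reaction energy less the 3-fluorophenyl member's equals the energy of an exchange on paper, in which the cyano member's reaction runs forwards and the 3-fluorophenyl member's backwards.

On going from M06-2X/def2-TZVP to ωB97M-V/def2-TZVP the reaction energy of the 3-fluorophenyl member shifts by 0.0 kcal/mol, the one of the cyano member by +0.4 kcal/mol; the difference between the two changes by 0.4 kcal/mol, from -6.0 kcal/mol to -5.6 kcal/mol.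

For 128 pairs from 92 reactions of the class, signs aside, the median is 0.1 kcal/mol for a reaction energy's shift and 0.2 kcal/mol for a difference's change, and 0.4 kcal/mol bounds the change in eight pairs out of ten; 71 pairs can be ranked at M06-2X/def2-TZVP, and at ωB97M-V/def2-TZVP the ranking is unchanged in 67, reversed in none and lost, as too close, in 4; this pair was itself counted.

For one more pair from the class, take the difference at ωB97M-V/def2-TZVP to be its value at M06-2X/def2-TZVP: within 0.4 kcal/mol of that value eight times out of ten; in 67 of the 71 ranked pairs the lower member stays the same; here the difference is no steadier than a single reaction energy, whose median shift is 0.1 kcal/mol against 0.2 kcal/mol; the accuracy of either level is not what these counts test.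

In this pair the difference changes by 0.4 kcal/mol, within the rule's 0.4 kcal/mol; the ranking is the same both times: the cyano member lies lower at M06-2X/def2-TZVP and at ωB97M-V/def2-TZVP.

How often such an estimate holds was counted on some computed cases of the class; for further cases it may hold less often.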